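In the reaction `C/[N:9]=[C:2](\C)[O:8][C:1](=O)CC#N>>C[N:9]([C:2](C)=[O:8])[C:1](=O)CC#N`, one methyl group sits on N9 and another on C2, and the double bond between these two atoms carries O8 on its carbon end. The step drawn here, read from left to right, is a Mumm rearrangement. The reactant `C/[N:9]=[C:2](\C)[O:8][C:1](=O)CC#N` is a neutral open chain with no formal charges. O8 links C2 to C1, the carbonyl carbon of a cyanoacetyl group. C1 bears its own doubly bonded oxygen and a methylene carbon, and that methylene carbon carries the cyano group. C2 has three neighbours: N9, O8 and its methyl group. C1 also has three neighbours: O8, the carbonyl oxygen and the methylene carbon. N9 has two neighbours, C2 and its methyl group, and holds no hydrogen. Along the chain of reacting atoms, N9, C2, O8 and C1 follow one another, with three bonds between N9 and C1. Reactant and product are isomers, and the step takes place within one molecule, with no partner. The cyanoacetyl group passes from oxygen to nitrogen. The N9-C1 bond forms and the O8-C1 bond breaks. In the same step, C2-O8 rises to a double bond and C2-N9 drops to a single bond. The product `C[C:2](=[O:8])[N:9](C)[C:1](=O)CC#N` is an imide: N9 now bears three carbons, namely its methyl group, C1 and C2, and O8 is the carbonyl oxygen of an acetyl group built on C2. Barriers from the reactant at its lowest located minimum, in electronic energy, in the gas phase, on geometries optimised at B3LYP-D3(BJ)/def2-SVP. At M06-2X/def2-TZVP this step's barrier is 18.2 kcal/mol, at ωB97M-V/def2-TZVP 15.8 kcal/mol: a move by -2.4 kcal/mol. Eight of ten of the 110 steps of its class computed alike show a move between -2.9 kcal/mol and -2.1 kcal/mol, with a median of -2.6 kcal/mol: this step lies inside that span. What to allow for on a next step of this class computed alike: 0.5 kcal/mol around the barrier at M06-2X/def2-TZVP with the class's median added, as in eight of ten or more of these steps. This step's own sum, 15.6 kcal/mol, misses its barrier at ωB97M-V/def2-TZVP by 0.2 kcal/mol: within the allowance; taken as it is, the barrier at M06-2X/def2-TZVP misses that at ωB97M-V/def2-TZVP by 2.4 kcal/mol; this step is one of the 110 steps counted.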